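In `[H]/N=C(/N)[N:3]([OH:1])[CH3:8]` the nitrogen N3 carries three groups: a hydroxyl group made of O1 and H1, a methyl group whose carbon is C8, and the carbon of an amidine unit that bears an imine nitrogen and an amino group. The amidine unit appears unchanged in the product.

What has to happen to reach `[H]/N=C(/N)[N+:3](=[CH2:8])[O-:1]` and `[H][H]`? H1 leaves O1, so O1-H1 breaks. H8 leaves the methyl carbon, so C8-H8 breaks. The two hydrogen atoms join, and H1-H8 forms. As drawn, C8-N3 rises to a double bond, N3 takes a positive formal charge and O1 a negative one.

Which atoms take part at the saddle point? They are O1, H1, H8, C8 and N3, and there the reacting atoms form a ring of five atoms.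

Where do the geometries come from? The saddle point and the minima on both sides of it were optimised at B3LYP-D3(BJ)/def2-SVP in the gas phase; the other levels are single points on those structures. For the energies one convention applies: unless something else is named, an energy here is an electronic energy at B3LYP-D3(BJ)/def2-SVP in the gas phase, and a barrier is counted from the minimum at the reactant end of the path.

How does the barrier of this step differ from level to level? Taking the other levels one by one, set against B3LYP-D3(BJ)/def2-SVP, M06-2X/def2-TZVP//B3LYP-D3(BJ)/def2-SVP raises the barrier, counted from the minimum at the reactant end of the path, by 9.3 kcal/mol, both in electronic energy in the gas phase. For the remaining level, set against B3LYP-D3(BJ)/def2-SVP, ωB97M-V/def2-TZVP//B3LYP-D3(BJ)/def2-SVP raises the barrier, counted from the minimum at the reactant end of the path, by 7.0 kcal/mol, both in electronic energy in the gas phase.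

How high, then, is the barrier itself at each level? In the calculation, on the geometries optimised at B3LYP-D3(BJ)/def2-SVP, the saddle point's and those of the minima on both sides, the barrier in electronic energy above the minimum at the reactant end of the path in the gas phase comes to 53.5 kcal/mol at B3LYP-D3(BJ)/def2-SVP, 62.8 kcal/mol at M06-2X/def2-TZVP and 60.6 kcal/mol at ωB97M-V/def2-TZVP.

What does the step cost or return between its two end points? At the geometry's own level the calculation finds a reaction energy in electronic energy between the minima at the two ends of the path at B3LYP-D3(BJ)/def2-SVP in the gas phase that comes to 32.6 kcal/mol. The next level in the same order yields a reaction energy in electronic energy between the minima at the two ends of the path at M06-2X/def2-TZVP//B3LYP-D3(BJ)/def2-SVP in the gas phase that comes to 38.1 kcal/mol. The third level has a reaction energy in electronic energy between the minima at the two ends of the path at ωB97M-V/def2-TZVP//B3LYP-D3(BJ)/def2-SVP in the gas phase that comes to 38.0 kcal/mol.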